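`FC(F)(F)c1ccc(/[CH:9]=[CH:2]/[CH2:8][SiH3:4])cc1>>FC(F)(F)c1ccc([C@@H:9]([CH:2]=[CH2:8])[SiH3:4])cc1`

`CO/[CH:9]=[CH:2]/[CH2:8][SiH3:4]>>CO[C@H:9]([CH:2]=[CH2:8])[SiH3:4]`

As drawn, from left to right, either reaction is a 1,3-silyl shift of an allylsilane.

One change between the two structures: the group on C9. The 4-(trifluoromethyl)phenyl member has a benzene ring there, bonded to C9 through a ring carbon, with the trifluoromethyl group on the para carbon of that ring. The methoxy member has an oxygen bonded straight to C9, and that oxygen carries a methyl group. That puts the changed group directly on a reacting atom: C9 gains a bond to silicon. The rest is shared. Each reactant is an allylsilane with a trans double bond: Si4 carries three hydrogens and is bonded to C8, C8 is a methylene bonded to C2, and C2 is double-bonded to C9. Bond changes, the same for both: Si4-C8 breaks and Si4-C9 forms. In the same step, C2-C9 drops to a single bond and C8-C2 rises to a double bond. The three-carbon chain of C8, C2 and C9 stays intact. In each product C8 is a methylene end, double-bonded to C2. C9 now carries four different substituents: hydrogen, Si4, C2 and the changed group. It is a stereocentre in both products.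

Each structure is the one optimised at B3LYP-D3(BJ)/def2-SVP, whatever the level of its energy; a barrier means, for both members, the height above the reactant at its lowest located minimum; every barrier below is an electronic energy in the gas phase; gaps of 1.0 kcal/mol or less are left uncalled.

At B3LYP-D3(BJ)/def2-SVP one finds a barrier of 47.5 kcal/mol for the 4-(trifluoromethyl)phenyl member and of 57.5 kcal/mol for the methoxy member; the gap is 10.0 kcal/mol, and the lower barrier is the 4-(trifluoromethyl)phenyl member's.

For the 4-(trifluoromethyl)phenyl member the barrier at B3LYP-D3(BJ)/def2-TZVP is 46.2 kcal/mol, for the methoxy member it is 55.8 kcal/mol; the 4-(trifluoromethyl)phenyl member's is the lower by 9.6 kcal/mol.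

Set against B3LYP-D3(BJ)/def2-SVP, B3LYP-D3(BJ)/def2-TZVP moves the 4-(trifluoromethyl)phenyl member's barrier by -1.3 kcal/mol and the methoxy member's by -1.7 kcal/mol: the gap (the methoxy member's barrier less the 4-(trifluoromethyl)phenyl member's) goes from +10.0 kcal/mol to +9.6 kcal/mol and so moves by 0.4 kcal/mol.

Among 245 counted pairs that 186 reactions of the class form, by size, the median move is 1.3 kcal/mol for a barrier and 0.1 kcal/mol for a gap, and eight gaps of ten move by 0.4 kcal/mol or less; where the gap is called at B3LYP-D3(BJ)/def2-SVP, in 158 pairs, the order holds at B3LYP-D3(BJ)/def2-TZVP in 149, turns in none and is too close to call in 9; the count holds this pair too.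

With a further pair of the class in view, the gap at B3LYP-D3(BJ)/def2-TZVP is estimated as the gap at B3LYP-D3(BJ)/def2-SVP, plus or minus 0.4 kcal/mol in eight cases of ten; a single barrier is another matter: its median move, 1.3 kcal/mol, is at least twice the gap's, 0.1 kcal/mol; how true either level is lies outside these numbers.

The gap of this pair moves by 0.4 kcal/mol, which lies within the 0.4 kcal/mol of eight in ten; the 4-(trifluoromethyl)phenyl member has the lower barrier at B3LYP-D3(BJ)/def2-SVP and at B3LYP-D3(BJ)/def2-TZVP alike: the order holds.

How often such an estimate holds was counted on some computed cases of the class; for further cases it may hold less often.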